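`O=c1o[cH:7][c:5](C(F)(F)F)[cH:4][cH:9]1.[CH:3]#[CH:1]>>O=C1O[C@@H:7]2[C:5](C(F)(F)F)=[CH:4][C@H:9]1[CH:3]=[CH:1]2`

`O=c1o[cH:7][c:5](Cl)[cH:4][cH:9]1.[CH:3]#[CH:1]>>O=C1O[C@H:7]2[C:5](Cl)=[CH:4][C@@H:9]1[CH:3]=[CH:1]2`

Each of the two reactions drawn here, read from left to right, is a Diels-Alder reaction of a 2-pyrone with an alkyne.

Both reactions share the same set of bond changes. The pyrone is a six-membered ring of five carbons and one oxygen, with a carbonyl group on the carbon next to the ring oxygen; the alkyne is ethyne in both cases. The four ring carbons C9, C4, C5 and C7 form the diene, drawn with double bonds at C9-C4 and C5-C7. C7 is bonded to the ring oxygen, and C9 to the carbonyl carbon. Two new bonds form, C9-C3 and C7-C1, and no bond breaks. C9-C4 and C5-C7 drop to single bonds, C4-C5 rises to a double bond, and C3-C1, triple in the alkyne, drops to a double bond. The one difference lies on C5: the trifluoromethyl member carries a trifluoromethyl group there, the chloro member a chlorine atom. C5 itself forms no new bond to another atom; it stands next to C7, which forms the new bond to C1. Each product is a bicyclic lactone: C7 and C9 are the bridgeheads, linked by the ester unit, by C4-C5 and by C3-C1, and the changed group stays on C5.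

A gap is called only where it is larger than 1.0 kcal/mol; the geometries come from B3LYP-D3(BJ)/def2-SVP for both levels; for either member a barrier is the height above the separated molecules; electronic energy and the gas phase apply to every barrier here.

At M06-2X/def2-TZVP one finds a barrier of 22.5 kcal/mol for the trifluoromethyl member and of 21.0 kcal/mol for the chloro member; the gap is 1.5 kcal/mol, and the lower barrier is the chloro member's.

At ωB97M-V/def2-TZVP the calculation gives 22.6 kcal/mol for the trifluoromethyl member and 21.2 kcal/mol for the chloro member: the two lie 1.4 kcal/mol apart, and the chloro member has the lower barrier.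

Set against M06-2X/def2-TZVP, ωB97M-V/def2-TZVP moves the trifluoromethyl member's barrier by +0.1 kcal/mol and the chloro member's by +0.2 kcal/mol: the gap (the chloro member's barrier less the trifluoromethyl member's) goes from -1.5 kcal/mol to -1.4 kcal/mol and so moves by 0.1 kcal/mol.

Taking the counted pairs of the class together, 533 pairs of 315 reactions, a single barrier moves by a median of 0.5 kcal/mol, the gap of a pair by a median of 0.3 kcal/mol, signs left aside; eight of ten gaps stay within 0.6 kcal/mol; of the 319 pairs whose gap is called at M06-2X/def2-TZVP, the order at ωB97M-V/def2-TZVP is the same in 273, the reverse in none and too close to call in 46; this pair is among those counted.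

When a further pair of the class is taken up, the gap at M06-2X/def2-TZVP carries over to ωB97M-V/def2-TZVP as it is, within 0.6 kcal/mol in eight cases of ten; against a gap's 0.3 kcal/mol, a barrier's own median move is 0.5 kcal/mol: more, but not twice as much; how true either level is lies outside these numbers.

Here the gap moves by 0.1 kcal/mol, which is within the allowance of 0.6 kcal/mol; the chloro member has the lower barrier at M06-2X/def2-TZVP and at ωB97M-V/def2-TZVP alike: the order holds.

How often such an estimate holds was counted on some computed cases of the class; for further cases it may hold less often.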